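Which bonds have to be made and broken in `C[C:4](C)([S@+:3]([CH2-:8])[c:7]1ccc([N+](=O)[O-])cc1)[CH3:5]>>O=[N+]([O-])c1cc[c:7]([S:3][CH3:8])cc1.C[C:4](C)=[CH2:5]`?

The new bond is H5-C8, and the bonds that break are H5-C5 and C4-S3. The step drawn here, read from left to right, is an alpha',beta elimination of a free sulfonium ylide over five centres, the ylide carbon taking the beta hydrogen, giving an alkene and a sulfide.

On the left stands one molecule, `[CH2-:8][S@+:3]([c:7]1ccc([N+](=O)[O-])cc1)[C:4](C)(C)[CH3:5]`. Its sulfur, S3, carries a formal positive charge, and C8, a methylene end attached to S3, carries a formal negative charge. The five centres are C8, S3, C4, C5 and H5, in that order along the chain of the reactant. C4 is the central carbon of a tert-butyl group, and it bears no hydrogen of its own. C5 is one of the three methyl carbons of that group, and H5 is one of its nine hydrogens. The aromatic ring is a benzene ring with a nitro group para to C7, the ring carbon that bears the sulfur. S3 is a stereocentre as drawn in the reactant.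

On the right stand two molecules. One is the sulfide, `[CH3:8][S:3][c:7]1ccc([N+](=O)[O-])cc1`, in which C8 is now a methyl carbon holding the former H5. Neither S3 nor C8 carries a formal charge in this molecule, and its sulfur is no stereocentre. The other is the alkene, `[CH2:5]=[C:4](C)C`, in which C4-C5 rises to a double bond. C5 is a methylene end of that alkene, and C4 keeps its two other methyl groups.

The class is one in which one molecule becomes two; energies, geometries and harmonic frequencies alike come from B3LYP-D3(BJ)/def2-SVP, gas phase; for both reaction energies the reactant side's energy is taken off the product side's: a difference between the separate, relaxed molecules of the two sides. This step's reaction energy is -34.7 kcal/mol in electronic energy and -35.6 kcal/mol with zero-point energy: a correction of -0.9 kcal/mol. Splitting one molecule into two turns some vibrations into free motion; each vibration holds zero-point energy even at absolute zero, and the product side carries less of that energy. Over all 8,144 computed steps in which one molecule becomes two, whatever their class, none larger than 24 non-hydrogen atoms, the correction has a median of -3.8 kcal/mol, and four in five lie between -5.0 kcal/mol and -2.4 kcal/mol; for a step whose class is not counted, that gives: electronic reaction energy less 3.8 kcal/mol, margin 1.4 kcal/mol. Narrowed to this class (50 counted steps) the median correction is -1.2 kcal/mol and four in five fall between -1.7 kcal/mol and -1.0 kcal/mol; this step lies over that range. The class's rule gives a further step's reaction energy with zero-point energy as its electronic reaction energy less 1.2 kcal/mol, give or take 0.5 kcal/mol (how far that range reaches from its median); a margin here is on the correction alone, not on the reaction energy's own accuracy. The coarser rule, worked on this step, gives -38.5 kcal/mol where the calculation has -35.6 kcal/mol: 2.9 kcal/mol apart, outside the coarser rule's margin of 1.4 kcal/mol. With the class's median instead, -34.7 kcal/mol less 1.2 kcal/mol makes -35.9 kcal/mol, 0.3 kcal/mol away from the computed -35.6 kcal/mol, inside the class's margin of 0.5 kcal/mol; on this step the class's rule is the closer of the two; a step beyond the end of the class's range that lies nearer the median can still lie inside the class's margin, which is that range's longer side.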